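`c1c(OC)ccc[c:2]1[NH:7][C:4](=[O:1])[c:3]1c(n(n[n:5]1)Cc1ccccc1)N`, compound P, opens at a methoxy group on a benzene ring; the walk along that ring reaches C2, which carries N7, and N7 holds H7 and joins the carbonyl carbon C4, which bears O1 and leads through C3 into a triazole ring with an amino group and a benzyl group. `[NH:9]([c:11]1cncc(c1N1CCC(CC1)N)-c1cc(Cl)cc(Cl)c1)[C:13](=[O:8])[c:12]1n(nc(c1)C)C`, compound Q, opens at a pyrazole ring with two methyl groups; its ring carbon C12 carries the carbonyl carbon C13, which bears O8 and joins N9, and N9 holds H9 and C11 of a pyridine ring, which also carries a dichlorophenyl group and, on the carbon beside C11, an aminopiperidine group.

In each the step is a turn about the bond from carbon to nitrogen of an N-aryl amide. At both axes a carbonyl carbon on an azole ring meets a nitrogen holding one hydrogen and one ring carbon. A neural network potential named OrbMol v2 provided both energies and geometries. The axes differ in their neighbours: C3 stands between N5 and the carbon with the amino group, whereas C12 stands between a ring carbon with hydrogen and the nitrogen with a methyl group; both ring neighbours of C2 hold hydrogen, whereas C11 has the piperidine-bearing carbon beside it.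

The carbonyl oxygen serves as the reference for each turn. Before the turn C2 of compound P stands on the side of O1, and after the turn H7 does. Before the turn the dihedral angle O1-C4-N7-H7 of compound P is about 180°, at the transition state 71°, after the turn about 5°. The torsion angle O1-C4-N7-C2 of compound P reads -61° in the transition structure, against about 0° before the turn and about -165° after the turn. At the saddle point C2 and H7 of compound P straddle the carbonyl plane and lean toward O1. C4-N7 of compound P is 1.36 Å before the turn, 1.43 Å in the transition state and 1.36 Å after the turn. Before the turn the angle sum at N7 of compound P is 360°, at the transition state about 340°, after the turn 359°. C4-O1 of compound P is 1.23 Å before the turn, 1.22 Å at the saddle and 1.23 Å after the turn. Before the turn C4-C3 of compound P is 1.47 Å, at the transition state 1.44 Å, after the turn 1.46 Å. The departure from flat about C4-C3 of compound P goes from about 0° before the turn to about 0° at the saddle point and to about 10° after the turn. A turn about C2-N7 of compound P comes with the motion.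

OrbMol v2 aims to copy ωB97M-V/def2-TZVPD. The second path runs through the same three points. Before the turn C11 of compound Q stands on the side of O8, and after the turn H9 does. C13-N9 of compound Q goes from 1.37 Å before the turn to 1.44 Å at the saddle and to 1.37 Å after the turn. The group joined through C12-C13 of compound Q turns as well, and N9-C11 of compound Q turns as well on the way.

The energies come last. Values are gas-phase electronic energy, counted from the starting minimum. The calculation shows a saddle point 18.6 kcal/mol above the start for compound P and a barrier of 13.5 kcal/mol for compound Q. Each barrier comes from one starting conformer only. Counted from the start, the final form of compound P is 6.4 kcal/mol higher, and the path carries a return barrier of compound P of 12.2 kcal/mol. Counted from the start, the final form of compound Q is 2.9 kcal/mol higher. The barrier of compound P is 5.1 kcal/mol higher than that of compound Q. Around the axes stand a benzene ring and a triazole ring in compound P, a pyridine ring and a pyrazole ring in compound Q. The molecules differ in more than the groups beside the axis. Each path was followed from the drawn start through its saddle point to the turned form. Each molecule has a single located transition state here, and others may exist.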